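As a synthetic chemist I read the drawing for what sits at the reacting atoms, and here it is `O=[N+]([O-])c1ccc([N:9]=[N+:4]=[N-:6])cc1.C1[CH:5]=[CH:7]1>>O=[N+]([O-])c1ccc([N:9]2[N:4]=[N:6][C@H:7]3C[C@@H:5]23)cc1`. As drawn, from left to right, this step is a 1,3-dipolar cycloaddition of an azide to an alkene.

The left side holds two molecules. One is para-nitrophenyl azide: a benzene ring with the azide chain on one carbon and a nitro group on the carbon straight across from it. In that chain, N9 is bonded to the benzene ring, N4 is the middle nitrogen and carries a formal plus charge, and N6 is the end nitrogen and carries a formal minus charge. N6 has no substituent at all. The other molecule is cyclopropene, a three-membered ring of carbons. C5 and C7 are its two alkene carbons, each with one hydrogen, and both are bonded to the unlabelled methylene carbon.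

The right side holds one molecule, a bicyclic triazoline. The new bond N9-C5 joins the aryl-bearing nitrogen to one alkene carbon, and the new bond N6-C7 joins the end nitrogen to the other. C5-C7 drops to a single bond, and N9-N4 drops to a single bond. N9 now has three neighbours: the benzene ring, N4 and C5. The azide's formal charges are gone from N4 and N6. A five-membered ring of three nitrogens and two carbons shares one edge with a three-membered carbon ring. Each of C5 and C7 now carries a hydrogen, the methylene carbon and one nitrogen.

One set of geometries, optimised at B3LYP-D3(BJ)/def2-SVP, serves both levels; reaction energies are differences between the separate, relaxed molecules of the two sides; all energies are electronic energies in the gas phase. At B3LYP-D3(BJ)/def2-SVP this step's reaction energy is -55.3 kcal/mol; at B3LYP-D3(BJ)/def2-TZVP it is -49.5 kcal/mol; the shift is +5.8 kcal/mol. In this class, with 636 steps counted, the shift has a median of +6.8 kcal/mol, eight of ten from +6.1 kcal/mol to +8.1 kcal/mol; this step, one of those counted, lies under that span. Given a further step of the class, its reaction energy at B3LYP-D3(BJ)/def2-SVP plus 6.8 kcal/mol stands for the one at B3LYP-D3(BJ)/def2-TZVP, with a margin of 1.3 kcal/mol, that span's farthest reach from its median; such a margin covers the move from one level to the other and says nothing of the error left at the second. On this step: -55.3 kcal/mol plus 6.8 kcal/mol gives -48.5 kcal/mol; at B3LYP-D3(BJ)/def2-TZVP the calculation gives -49.5 kcal/mol, 1.0 kcal/mol away, inside the margin; since the margin is the span's longer side, a step beyond the end nearer the median can still lie inside it.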